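`C/[CH:9]=[CH:4]/[CH:2]=[CH:5]/C#N.N#C/[CH:3]=[CH:1]/Cl`

Both reactions join a diene to the same alkene, `N#C/[CH:3]=[CH:1]/Cl`. In that alkene C1 bears the chlorine and C3 bears a cyano group. In the diene a methyl group sits on C9, and C5 at the other end carries the group that is varied. The cyano member uses `C/C=C/C=C/C#N`, the chloro member `C/C=C/C=C/Cl`. Written out with labels, the cyano case is `C/[CH:9]=[CH:4]/[CH:2]=[CH:5]/C#N.N#C/[CH:3]=[CH:1]/Cl>>C[C@@H:9]1[CH:4]=[CH:2][C@H:5](C#N)[C@H:1](Cl)[C@H:3]1C#N`.

Which bonds must change? C9-C3 forms and C5-C1 forms, which closes a six-membered carbon ring. C4-C2 rises to a double bond. C9-C4, C2-C5 and C3-C1 each drop to a single bond. The varied group therefore stands directly on an atom that gains a bond, C5, and the partner atom of that bond, C1, is the one with the chlorine.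

What would the exchange do to the barrier? The forecaster reasoned that the alkene, with its cyano group and its chlorine, would want a diene with a high-lying occupied orbital. It reasoned that a chlorine on C5 would pull only mildly, and that its lone pairs would give part of this back to the diene. A cyano group on C5 was expected to conjugate with the diene and to push that orbital down, so that the interaction between the partners would shrink. The forecaster therefore expected the chloro member to have the lower barrier.

For the energies, the level is ωB97M-V/def2-TZVP//B3LYP-D3(BJ)/def2-SVP in the gas phase and the energies are given in electronic energy, unless something else is named; a barrier is counted from the separated molecules. On the order of the two members, the blind forecast that the chloro member would have the lower barrier holds: the barrier in electronic energy above the separated molecules at ωB97M-V/def2-TZVP//B3LYP-D3(BJ)/def2-SVP in the gas phase for the cyano member, 20.7 kcal/mol, is higher than that for the chloro member, 18.9 kcal/mol. The blind forecast of 2.5 kcal/mol for the gap by which the chloro member would lie below the other, both barriers taken in electronic energy above the separated molecules at ωB97M-V/def2-TZVP//B3LYP-D3(BJ)/def2-SVP in the gas phase, came out 0.7 kcal/mol too large, which counts as a hit. From one member to the other, the barrier in electronic energy above the separated molecules at ωB97M-V/def2-TZVP//B3LYP-D3(BJ)/def2-SVP in the gas phase of the chloro member lies 1.8 kcal/mol below that of the cyano member.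

Where does each step end? According to the calculation, the reaction energy in electronic energy between the separate, relaxed molecules of the two sides at ωB97M-V/def2-TZVP//B3LYP-D3(BJ)/def2-SVP in the gas phase for the chloro member, -45.9 kcal/mol, is lower than that for the cyano member, -40.8 kcal/mol.

Now the two saddle points, each an exo arrangement with a ring of six reacting atoms. The bond at the varied carbon comes up for inspection: C5-C1 at the transition state of the cyano member, 2.18 Å, is longer than that bond at the transition state of the chloro member, 2.14 Å. Within the chloro member, C5-C1 at the transition state of the chloro member, 2.14 Å, is shorter than C9-C3, 2.35 Å, and within the cyano member, C5-C1 at the transition state of the cyano member, 2.18 Å, is shorter than C9-C3, 2.27 Å.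

How far have the bonds changed? Here the bond orders are of Wiberg's kind, in the IAO basis, at B3LYP-D3(BJ)/def2-SVP. By that count the two members are about the same in the share of its change in bond order that C9-C3 has made and the share of its change in bond order that C5-C1 has made, all at the transition state, and the transition state is early in both members.

There remains the bond at the methyl end of the diene. In the optimised structures C9-C3 at the transition state of the chloro member, 2.35 Å, is longer than that bond at the transition state of the cyano member, 2.27 Å.

Does that distance go along with the barrier in this pair?

In this pair the lower barrier in electronic energy above the separated molecules at ωB97M-V/def2-TZVP//B3LYP-D3(BJ)/def2-SVP in the gas phase goes with the longer C9-C3 distance at the transition state.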